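Exam question: for the reaction `[N-:2]=[N+:4]=[O:5].Clc1ccccc1C[C:3]#[CH:9]>>Clc1ccccc1C[c:3]1[o:5][n:4][n:2][cH:9]1`, trace the path from the reactant end to the product end, and state the height of the barrier and the place of the transition state.

Two bonds have to be made, O5-C3 and N2-C9, and none has to be broken outright. O5-N4, N4-N2 and C3-C9 join the same atoms on both sides of the arrow. On the left stand two partners. In `[N-:2]=[N+:4]=[O:5]` the chain runs N2, N4, O5, with the formal negative charge on N2 and the formal positive charge on N4. In `Clc1ccccc1C[C:3]#[CH:9]` C3 and C9 are the two carbons of the triple bond: C9 bears the hydrogen, and C3 bears the methylene group that links it to the chlorinated benzene ring. On the right, `Clc1ccccc1C[c:3]1[o:5][n:4][n:2][cH:9]1` holds a five-membered ring, read round as C3, O5, N4, N2, C9. The hydrogen stays on C9, and the methylene group stays on C3. O5 ends up bonded to C3 and N2 to C9, so the two ends of the three-atom chain close onto the two carbons of the triple bond.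

The step drawn here, read from left to right, is a 1,3-dipolar cycloaddition of nitrous oxide to an alkyne.

The path can now be followed. The setting, unless another is named: electronic energy, B3LYP-D3(BJ)/def2-SVP, the gas phase; a barrier is measured from the complex of the two partners. Bond orders are Wiberg bond orders in the IAO basis.

The pairs to watch are O5 with C3 and N2 with C9. 2% of the way along the stretch of the path in which the bonds change the electronic energy at B3LYP-D3(BJ)/def2-SVP in the gas phase lies 17.3 kcal/mol above the complex of the two partners; O5-C3 measures 2.43 Å (bond order 0.06), N2-C9 measures 2.37 Å (0.08).

How high is the barrier to making O5-C3 and N2-C9? The calculation gives a barrier of 26.7 kcal/mol at B3LYP-D3(BJ)/def2-SVP in the gas phase, in electronic energy, above the complex of the two partners. Beside it stands a barrier of 30.7 kcal/mol at ωB97M-V/def2-TZVP//B3LYP-D3(BJ)/def2-SVP in the gas phase, in electronic energy, above the complex of the two partners.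

At what place on the path does the transition state for closing O5-C3 and N2-C9 lie? The transition state comes at 32% of the stretch of the path in which the bonds change.

How far has the bond order of O5-C3 and N2-C9 changed there? The two forming bonds have made 26% of their change in bond order at the transition state, on average: by that measure (under 40% early, over 60% late) it is early; where it lies on the way, in per cent of the stretch, is another measure.

The path has a single stage.

Where do O5-C3 and N2-C9 stand once the path has passed the transition state? 74% of the way along the stretch of the path in which the bonds change the electronic energy at B3LYP-D3(BJ)/def2-SVP in the gas phase lies 5.4 kcal/mol below the complex of the two partners; O5-C3 measures 1.75 Å (bond order 0.78), N2-C9 measures 1.54 Å (1.02). At 74% of that stretch the path is not yet at its end: the energy there lies 37.4 kcal/mol above the minimum at the product end of the path. The path as a whole has a -42.8 kcal/mol reaction energy at B3LYP-D3(BJ)/def2-SVP in the gas phase, in electronic energy, between the minima at the two ends of the path.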